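Which bonds have to be made and which broken in `COC(=O)[N-:3][N+:6](C)=[CH2:7].C[C:9](C)=[CH2:2]>>COC(=O)[N:3]1[N:6](C)[CH2:7][C:9](C)(C)[CH2:2]1`?

As drawn, from left to right, this step is a 1,3-dipolar cycloaddition of an azomethine imine to an alkene.

Two bonds form, C7-C9 and N3-C2. C7-N6 drops to a single bond, and C9-C2 drops to a single bond. Neither pair of atoms comes apart.

What does the azomethine imine offer at its reacting atoms? Its three-atom chain runs from C7, a methylene end, through N6 to N3. N6 bears a methyl group and the formal positive charge, while N3 bears a methoxycarbonyl group and the formal negative charge.

What does the alkene offer? It is isobutene: C2 is a methylene end, and C9 bears two methyl groups.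

What stands at the end of the step? A five-membered ring closes through N3, N6, C7, C9 and C2, and both formal charges are gone. C9, with its two methyl groups, lies between the two methylene groups of the ring.

Each barrier stands above the separated molecules; the structures are the gas-phase ones throughout, and a solvent model is laid on them in single-point calculations; all barriers rest on electronic energies from B3LYP-D3(BJ)/def2-SVP. From a conductor-like polarizable continuum model of acetonitrile to the SMD (solvation model based on density) continuum model of acetonitrile this step's barrier goes from 10.2 kcal/mol to 9.6 kcal/mol; that makes a shift of -0.6 kcal/mol. In the class as counted, 247 steps, the barrier shifts by a median of -0.7 kcal/mol, in eight of ten steps by -1.2 kcal/mol to -0.4 kcal/mol; this step, itself counted, lies within that span. If a further step of this class is in question, to get the barrier in the SMD model of acetonitrile, take 0.7 kcal/mol off the one in the conductor-like model of acetonitrile; the margin on that is 0.5 kcal/mol (so far does the span reach from its median); the margin is on the shift alone, not on how true either model is; more than half of the median shift is margin here (0.5 kcal/mol of 0.7 kcal/mol): the direction carries to a further step, the size much less so. Taking this step as the case, 10.2 kcal/mol less 0.7 kcal/mol is 9.5 kcal/mol, beside 9.6 kcal/mol computed in the SMD model of acetonitrile, and that leaves 0.1 kcal/mol, inside the margin; without the 0.7 kcal/mol of the rule the gap is 0.6 kcal/mol.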